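What sits on the reacting atoms of this step, and which bonds change between them?

Let us begin with the groups on those atoms, and for that we need the drawing: `[N-:9]=[N+:5]=[O:2].CC(C)(C)O/[CH:3]=[CH:6]\C>>CC(C)(C)O[C@@H:3]1[N:9]=[N:5][O:2][C@@H:6]1C`. The step drawn here, read from left to right, is a 1,3-dipolar cycloaddition of nitrous oxide to an alkene. In the alkene, the double bond lies between C3 and C6, it is drawn cis, and each of these two carbons bears one hydrogen. C3 carries a tert-butoxy group, attached through its oxygen, and C6 carries a methyl group. Nitrous oxide is an open chain of three atoms, N9, N5 and O2, with N5 in the middle. The drawing puts a formal positive charge on N5 and a formal negative charge on N9, and O2 at the other end bears none. Two bonds form: O2-C6 joins the oxygen end to the carbon with the methyl group, and N9-C3 joins the nitrogen end to the carbon with the tert-butoxy group. C6-C3 drops to a single bond, and so does O2-N5. The product is a five-membered ring with no formal charges, its atoms running C3, N9, N5, O2, C6.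

A barrier is counted from the separated molecules; the geometries are those optimised in the gas phase, and a solvent model enters by single-point energies on them; the barriers told here are electronic energies, all at B3LYP-D3(BJ)/def2-SVP. This step's barrier stands at 24.5 kcal/mol in a conductor-like polarizable continuum model of acetonitrile and at 22.7 kcal/mol in the SMD (solvation model based on density) continuum model of acetonitrile: the change of model shifts the barrier by -1.8 kcal/mol. With 284 steps of this class counted, this change of model moves the barrier by -1.5 kcal/mol in the median; -1.9 kcal/mol to -1.2 kcal/mol covers eight of ten steps; this step belongs to those counted and lies within that span. If a further step of this class is in question, the barrier in the conductor-like model of acetonitrile less 1.5 kcal/mol serves as the estimate of the one in the SMD model of acetonitrile; the margin on that is 0.4 kcal/mol, the farthest that the span runs from its median; that margin is on the change of model alone. Carried out on this step, the rule gives 24.5 kcal/mol less 1.5 kcal/mol, that is 23.0 kcal/mol; the calculation in the SMD model of acetonitrile gives 22.7 kcal/mol, a distance of 0.3 kcal/mol, inside the margin; had nothing been taken off, 1.8 kcal/mol would lie between the two.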